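`COc1ccc([C:5]2=[CH:9][C:1](=O)[C@H:2]2C)cc1>>COc1ccc(/[C:5]([CH:9]=[C:1]=O)=[CH:2]/C)cc1`

`C[C@@H:2]1[C:1](=O)[CH:9]=[C:5]1c1c(F)c(F)c(F)c(F)c1F>>C/[CH:2]=[C:5](/c1c(F)c(F)c(F)c(F)c1F)[CH:9]=[C:1]=O`

Each of the two reactions drawn here, read from left to right, is an electrocyclic ring opening of a cyclobutenone to a vinylketene.

The 4-methoxyphenyl member and the pentafluorophenyl member share one core: each reactant is a four-membered carbon ring that holds a ketone, a ring double bond and a ring carbon bearing a methyl group. Around that ring, C1 is the carbonyl carbon, C2 carries the methyl group and one hydrogen, C9 carries one hydrogen, and C5 carries the aryl group. C1 is bonded to C2 and C9, C5 is bonded to C2 and C9, and the ring double bond lies between C5 and C9. In both reactions the ring opens at C1-C2, the single bond between the carbonyl carbon and the methyl-bearing carbon, and no new bond forms between atoms. C1-C9 rises to a double bond, C5-C2 rises to a double bond, and C9-C5 drops to a single bond. The one group that is changed is the aryl group on C5: a benzene ring with a methoxy group para to C5 in the 4-methoxyphenyl member, and a benzene ring with five fluorine atoms in the pentafluorophenyl member. C5 is no end of the breaking bond; it is bonded directly to C2, which is. Each product is an open-chain vinylketene, with the ketene at C9 and C1 and the methyl group on the alkene carbon C2.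

Gaps of 1.0 kcal/mol or less are left uncalled; no structure is optimised anew for either level: the geometries are those of B3LYP-D3(BJ)/def2-SVP; both members' barriers are counted from the reactant at its lowest located minimum; the barriers are given in electronic energy, in the gas phase.

At B3LYP-D3(BJ)/def2-SVP one finds a barrier of 28.6 kcal/mol for the 4-methoxyphenyl member and of 30.7 kcal/mol for the pentafluorophenyl member, a gap of 2.1 kcal/mol with the 4-methoxyphenyl member as the lower.

The 4-methoxyphenyl member comes to a barrier of 31.5 kcal/mol at ωB97M-V/def2-TZVP, the pentafluorophenyl member to one of 33.7 kcal/mol; the 4-methoxyphenyl member's is the lower by 2.2 kcal/mol.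

With the change of level the 4-methoxyphenyl member's barrier moves by +2.9 kcal/mol and the pentafluorophenyl member's by +3.0 kcal/mol; the gap between the two, counted as the pentafluorophenyl member's barrier less the 4-methoxyphenyl member's, changes from +2.1 kcal/mol to +2.2 kcal/mol, by 0.1 kcal/mol.

Across 350 counted pairs of 307 reactions in this class, a barrier's move has a median size of 3.1 kcal/mol, a gap's move one of 0.5 kcal/mol, and eight of ten gaps move by no more than 0.9 kcal/mol; 237 of the pairs have a gap that is called at B3LYP-D3(BJ)/def2-SVP: at ωB97M-V/def2-TZVP the order is kept in 192 of these, turned round in none and too close to call in 45; this pair is among those counted.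

Should a further pair of this class come up, the gap at ωB97M-V/def2-TZVP is usually found within 0.9 kcal/mol of the gap at B3LYP-D3(BJ)/def2-SVP; against a gap's 0.5 kcal/mol, a barrier's own median move is 3.1 kcal/mol: twice as much or more; these numbers are on the change of level alone, not on how true either level is.

With 0.1 kcal/mol, the move of this pair's gap lies within the allowance of 0.9 kcal/mol; the order of the two holds, with the 4-methoxyphenyl member the lower at B3LYP-D3(BJ)/def2-SVP as at ωB97M-V/def2-TZVP.

How often such an estimate holds was counted on some computed cases of the class; for further cases it may hold less often.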